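The groups on and next to the reacting atoms can be read from the reaction as drawn: `C/[N+:5]([CH2-:7])=[CH:4]\C#N.CO[C:6](C)=[CH2:2]>>CO[C@@:6]1(C)[CH2:7][N:5](C)[C@H:4](C#N)[CH2:2]1`. As drawn, from left to right, this step is a 1,3-dipolar cycloaddition of an azomethine ylide to an alkene.

In the ylide, N5 carries the formal positive charge and a methyl group. C7 is a methylene end with the formal negative charge, joined to N5 by a single bond as drawn. C4 is joined to N5 by a double bond and bears one hydrogen and the cyano group. The two ends of the alkene differ. C2 is a methylene end bearing two hydrogens, while C6 bears a methoxy group and a methyl group. Two bonds form. C4-C2 joins the carbon with the cyano group to the methylene end of the alkene, and C7-C6 joins the methylene end of the ylide to the carbon with the methoxy group. C2-C6 drops to a single bond, and so does C4-N5. The product holds a new five-membered ring with one nitrogen and no formal charges. C6 now bears four carbon or oxygen neighbours and no hydrogen, and both C4 and C6 are stereocentres as drawn.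

One level throughout, B3LYP-D3(BJ)/def2-SVP, gas phase, geometries and harmonic frequencies included; in this class two molecules meet at the saddle point; each barrier is taken from the separated molecules. The energy that vibrations keep at absolute zero, the zero-point energy, differs between starting point and saddle point: that difference is added to the electronic barrier. The electronic barrier of this step, 7.5 kcal/mol, becomes 8.6 kcal/mol with zero-point energy: the correction amounts to +1.1 kcal/mol. +1.6 kcal/mol is the median correction over 62 of the class's steps, and +1.2 kcal/mol to +1.8 kcal/mol holds four in five of them; the step told here lies under that range. On a further step of the class add 1.6 kcal/mol to the electronic barrier and keep a margin of 0.4 kcal/mol: that held in at least four of five counted steps. 7.5 kcal/mol plus 1.6 kcal/mol makes 9.1 kcal/mol; computed: 8.6 kcal/mol; the gap, 0.5 kcal/mol, lies outside the margin.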